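`C1CC([C@@H:11]2[C@H:3]3[CH:9]=[CH:5][C@H:2]([CH:4]=[CH:7]3)[CH2:1]2)C1>>[cH:5]1[cH:9][cH:3][cH:7][cH:4][cH:2]1.C1CC([CH:11]=[CH2:1])C1`

`c1coc([C@H:11]2[C@H:3]3[CH:9]=[CH:5][C@H:2]([CH:4]=[CH:7]3)[CH2:1]2)n1>>[cH:5]1[cH:9][cH:3][cH:7][cH:4][cH:2]1.c1coc([CH:11]=[CH2:1])n1`

The pair shown is made of two reactions of a single class: from left to right as drawn, a retro-Diels-Alder loss of an alkene from a bicyclooctadiene to an arene each time.

One group separates the two structures: the cyclobutyl member carries a cyclobutyl ring on C11, and the oxazol-2-yl member carries an oxazol-2-yl ring on that same carbon. The bonds that change are the same in both reactions, and I read them once. On the left-hand side stands a single molecule, a bicyclic diene. C3 and C2 are its bridgeheads, joined by three bridges: one through C9 and C5, one through C7 and C4, and a saturated one through C11 and C1. On the right-hand side stand two molecules: benzene, made of C2, C3, C4, C5, C7 and C9, and an alkene made of C11 and C1. Two bonds break: C3-C11 and C2-C1. C1-C11 rises to a double bond. Around the six benzene carbons, C3-C9, C3-C7, C5-C2 and C2-C4 gain double-bond character, while C9-C5 and C4-C7, drawn as double bonds on the left, become bonds of the benzene ring. The changed group sits directly on C11, an atom whose bonds change. On the left, C11 is a saturated bridge carbon bonded to C3; on the right, it is an alkene carbon carrying the group, and C1 is the methylene end.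

The level B3LYP-D3(BJ)/def2-SVP and electronic energy are common to the four reaction energies; which member has the lower, that is the more negative, reaction energy is said only for differences above 1.0 kcal/mol; right-hand side less left-hand side, taken between the separate, relaxed molecules of the two sides: that is either member's reaction energy; the structures of reactants and products were optimised once, in the gas phase, and both media use them.

Taken in the gas phase, the reaction energy is -5.6 kcal/mol in the cyclobutyl member's case and -8.1 kcal/mol in the oxazol-2-yl member's: a difference of 2.5 kcal/mol, and the oxazol-2-yl member lies lower.

In a conductor-like polarizable continuum model of acetonitrile the cyclobutyl member shows a reaction energy of -7.2 kcal/mol, the oxazol-2-yl member one of -9.4 kcal/mol; the difference comes to 2.2 kcal/mol, and the lower value belongs to the oxazol-2-yl member.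

The difference, the oxazol-2-yl member's reaction energy less the cyclobutyl member's, is itself a reaction energy: that of a formal exchange, the oxazol-2-yl member's reaction run forwards and the cyclobutyl member's run backwards.

As the medium changes, the cyclobutyl member's reaction energy shifts by -1.6 kcal/mol, the oxazol-2-yl member's by -1.3 kcal/mol; the difference reads -2.5 kcal/mol in the gas phase and -2.2 kcal/mol in the conductor-like model of acetonitrile and so changes by 0.3 kcal/mol.

In this class, where 62 pairs of 62 reactions are counted, signs aside, the median is 1.3 kcal/mol for a reaction energy's shift and 0.2 kcal/mol for a difference's change, and 0.5 kcal/mol bounds the change in eight pairs out of ten; ranking is possible in the gas phase for 26 pairs: in the conductor-like model of acetonitrile the ranking comes out the same in 22, opposite in none, too close to call in 4; this pair is part of that count.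

If a further pair from the class is to be judged, no correction is applied: the difference in the gas phase is taken over in the conductor-like model of acetonitrile, and eight times out of ten that misses by 0.5 kcal/mol or less; the lower member stays the lower in 22 of 26 pairs that can be ranked; single reaction energies are shifted at least twice as much, 1.3 kcal/mol against 0.2 kcal/mol in the median; the accuracy of the continuum model is not what these counts test.

Held against that rule, this pair's difference changes by 0.3 kcal/mol, within the rule's 0.5 kcal/mol; the ranking is the same both times: the oxazol-2-yl member lies lower in the gas phase and in the conductor-like model of acetonitrile.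

How often such an estimate holds was counted on some computed cases of the class; for further cases it may hold less often.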